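`O=[C:2]=[CH:9]F.CC(C(C)C)=[C:3]=[O:8]`

Bonds to make and change: C9-C3 forms and C2-O8 forms, and C9-C2 drops to a single bond and C3-O8 drops to a single bond. The whole reaction as drawn is `O=[C:2]=[CH:9]F.CC(C(C)C)=[C:3]=[O:8]>>C/C(C(C)C)=[C:3]1\[C@H:9](F)[C:2](=O)[O:8]1`.

One molecule is fluoroketene, `O=[C:2]=[CH:9]F`. Its central carbon is C2, which carries the ketene oxygen and is double-bonded to C9. C9 is the end carbon, and it carries one hydrogen and the fluorine. The fluorine therefore sits directly on a reacting atom.

The other molecule is a disubstituted ketene, `CC(C(C)C)=[C:3]=[O:8]`. Its central carbon is C3, with O8 on one side and an unlabelled end carbon on the other. That end carbon carries a methyl group and an isopropyl group, so both groups sit one atom away from C3. From this ketene the carbon-oxygen double bond takes part, and its carbon-carbon double bond stays as drawn.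

The product is `C/C(C(C)C)=[C:3]1\[C@H:9](F)[C:2](=O)[O:8]1`. It holds every atom of both molecules, and nothing leaves. Its ring has four atoms: three carbons and one oxygen. Going round the ring, one meets C3, C9, C2 and O8, and then C3 again. O8 is now the ring oxygen and bridges the two former central carbons, C2 and C3. C2 keeps its own oxygen as a carbonyl group outside the ring, which gives a cyclic ester. C9 keeps the fluorine and the hydrogen, carries four different substituents and is a stereocentre. C3 carries the double bond that points out of the ring to the former end carbon. The methyl and isopropyl groups stay on that carbon, outside the ring.

This reaction's class has a card, which rests on 30 reactions of our own computing; each is, as drawn, a [2+2] cycloaddition of two ketenes to a 4-alkylidene beta-lactone (the diketene type), and has a path that joins its two ends; all of them pair ketene or a monosubstituted ketene with a disubstituted ketene, come from parent structures in which the group on the end carbon of one ketene and the second group, beside methyl, on the end carbon of the other are varied, and have 11 to 14 non-hydrogen atoms in all. The level is ωB97M-V/def2-TZVP//B3LYP-D3(BJ)/def2-SVP in the gas phase, the energies are electronic, and a barrier counts from the separated molecules. Eight of ten barriers of the card lie between 10.9 kcal/mol and 21.1 kcal/mol; the median is 16.6 kcal/mol. How far such an estimate carries, the members show: left out in turn and given the median of the others, they are missed by 3.7 kcal/mol on the mean; for 33% of them the estimate lies within two kcal/mol. Made without this reaction, the estimate is 16.7 kcal/mol. Calculated, the barrier is 14.6 kcal/mol. Among the card's barriers this one lies inside the span that holds eight of ten. The estimate is 2.1 kcal/mol too high; this miss is smaller than the card's mean error, 3.7 kcal/mol. At the saddle point, for C9-C3 eight of ten of the card's reactions have 1.65 Å to 2.11 Å, the card estimates 1.90 Å, and the calculation gives 2.06 Å; for C2-O8 eight of ten of the card's reactions have 2.09 Å to 2.48 Å, the card estimates 2.41 Å, and the calculation gives 2.15 Å. By how far its bonds have changed, this is an early transition state.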